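In `O=[C:5]=[NH:7].C#[C:3][CH:1](C=C)[NH2:4]>>C#[C:3][C:5](=O)[NH2:7].[H]/[N:4]=[CH:1]/C=C`, the bonds to be made are C5-C3 and N7-H4, and the bonds to be broken are C3-C1 and H4-N4. The steps of its class are taken from two public data sets and computed anew: those in which the same pattern of bonds between the same elements forms, breaks and changes in order. One reactant, `[NH:7]=[C:5]=O`, is isocyanic acid: a chain of three heavy atoms in which C5 stands between the oxygen and N7, doubly bonded to each. C5 carries no hydrogen, and N7 bears one. The other reactant, `C#[C:3][CH:1]([NH2:4])C=C`, is an open-chain amine of five carbons. Its centre, C1, carries four different substituents: one hydrogen, a vinyl group, the amino nitrogen N4, and the ethynyl group, attached through C3. C3 is the inner carbon of the triple bond, and the outer carbon bears one hydrogen. N4 bears two hydrogens, H4 and one that takes no part in the change. C5-C3 forms and C3-C1 breaks: the ethynyl group passes from C1 to C5. H4-N4 breaks and N7-H4 forms: H4 passes from N4 to N7. C1-N4 rises to a double bond, and C5-N7 drops to a single bond. At the saddle point, the reacting atoms C5, C3, C1, N4, H4 and N7 form a ring of six atoms. The products are propiolamide, `C#[C:3][C:5]([NH2:7])=O`, in which C5 is a carbonyl carbon bearing the ethynyl group and an amino group whose nitrogen N7 holds two hydrogens, and the imine `[H]/[N:4]=[CH:1]/C=C`, in which C1 keeps its hydrogen and its vinyl group and N4 keeps one hydrogen. Barriers from the separated molecules, in electronic energy, in the gas phase, on geometries optimised at B3LYP-D3(BJ)/def2-SVP. Between M06-2X/def2-TZVP and ωB97M-V/def2-TZVP this step's barrier moves by -0.3 kcal/mol: from 52.1 kcal/mol to 51.8 kcal/mol. Eight of ten of the 88 steps of its class computed alike show a move between +0.4 kcal/mol and +2.6 kcal/mol, with a median of +1.9 kcal/mol: this step lies under the lower end of that span. For a next step of this class computed alike: add the class's median to the barrier at M06-2X/def2-TZVP and allow for 1.5 kcal/mol: in eight of ten or more of these steps the sum lay that near the barrier at ωB97M-V/def2-TZVP. For this step the sum did not come within the allowance: 54.0 kcal/mol, 2.2 kcal/mol from its barrier at ωB97M-V/def2-TZVP; taken as it is, the barrier at M06-2X/def2-TZVP misses that at ωB97M-V/def2-TZVP by 0.3 kcal/mol; this step is one of the 88 steps counted.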